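`CC(=O)/[CH:8]=[CH:9]/[CH:6]=[CH2:3].CCOC[CH:5]=[O:7]`

The bonds to be made are C3-C5 and C8-O7, and the reaction that demands them is `CC(=O)/[CH:8]=[CH:9]/[CH:6]=[CH2:3].CCOC[CH:5]=[O:7]>>CCOC[C@@H:5]1[CH2:3][CH:6]=[CH:9][C@H:8](C(C)=O)[O:7]1`. What else has to change? C3-C6 drops to a single bond, C9-C8 drops to a single bond, C5-O7 drops to a single bond, and C6-C9 rises to a double bond. The acetyl group stays on C8, the ethoxymethyl group stays on C5, and the product `CCOC[C@@H:5]1[CH2:3][CH:6]=[CH:9][C@H:8](C(C)=O)[O:7]1` carries a six-membered ring that holds O7. The step drawn here, read from left to right, is a hetero-Diels-Alder reaction of a diene with a heterodienophile.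

Before anyone quotes a barrier for this step, two things have to be known: at which level the structures were found, and how far the number differs from level to level. The saddle point and the minima on both sides were optimised at B3LYP-D3(BJ)/def2-SVP, and every other level here is a single point on those structures. At the saddle point the reacting atoms form a ring of six atoms, and its shape is endo, with the acetyl carbonyl group s-cis to the C9-C8 double bond. How high does that saddle point stand? Does a change of basis set alter the number? Does a change of method alter it?

Unless something else is named, barriers are counted from the separated molecules and given in electronic energy, in the gas phase, at B3LYP-D3(BJ)/def2-SVP. The calculation gives a barrier of 18.1 kcal/mol above the separated molecules, in electronic energy at B3LYP-D3(BJ)/def2-SVP in the gas phase. That figure belongs to one level, so the next question is what the others report. The next level in the series yields a barrier of 18.0 kcal/mol above the separated molecules, in electronic energy at B3LYP-D3(BJ)/6-31G(d)//B3LYP-D3(BJ)/def2-SVP in the gas phase. Another basis set brings a barrier of 23.2 kcal/mol above the separated molecules, in electronic energy at B3LYP-D3(BJ)/def2-TZVP//B3LYP-D3(BJ)/def2-SVP in the gas phase. With a new method and basis set, the computed result is a barrier of 24.2 kcal/mol above the separated molecules, in electronic energy at M06-2X/def2-TZVP//B3LYP-D3(BJ)/def2-SVP in the gas phase. The series continues with a barrier of 24.2 kcal/mol above the separated molecules, in electronic energy at ωB97M-V/def2-TZVP//B3LYP-D3(BJ)/def2-SVP in the gas phase. Its final entry is a barrier of 24.2 kcal/mol above the separated molecules, in electronic energy at ωB97X-D/6-311+G(d,p)//B3LYP-D3(BJ)/def2-SVP in the gas phase.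

What of the other end of the path, where the product stands against the reactants? The computed series opens with a -25.1 kcal/mol reaction energy between the separate, relaxed molecules of the two sides, in electronic energy at B3LYP-D3(BJ)/def2-SVP in the gas phase. Next comes a -24.2 kcal/mol reaction energy between the separate, relaxed molecules of the two sides, in electronic energy at B3LYP-D3(BJ)/6-31G(d)//B3LYP-D3(BJ)/def2-SVP in the gas phase. Then stands a -17.4 kcal/mol reaction energy between the separate, relaxed molecules of the two sides, in electronic energy at B3LYP-D3(BJ)/def2-TZVP//B3LYP-D3(BJ)/def2-SVP in the gas phase. The fourth entry is a -26.8 kcal/mol reaction energy between the separate, relaxed molecules of the two sides, in electronic energy at M06-2X/def2-TZVP//B3LYP-D3(BJ)/def2-SVP in the gas phase. The fifth is a -26.6 kcal/mol reaction energy between the separate, relaxed molecules of the two sides, in electronic energy at ωB97M-V/def2-TZVP//B3LYP-D3(BJ)/def2-SVP in the gas phase. The series closes with a -25.1 kcal/mol reaction energy between the separate, relaxed molecules of the two sides, in electronic energy at ωB97X-D/6-311+G(d,p)//B3LYP-D3(BJ)/def2-SVP in the gas phase.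

A careful reader still wants each barrier set against the level of the geometry, one entry at a time and in the same order. How large is each difference, and which way does it go? Going from B3LYP-D3(BJ)/def2-SVP to B3LYP-D3(BJ)/6-31G(d)//B3LYP-D3(BJ)/def2-SVP, in electronic energy in the gas phase, moves the barrier, counted from the separated molecules, by 0.1 kcal/mol: the two values count as about the same. Next, going from B3LYP-D3(BJ)/def2-SVP to B3LYP-D3(BJ)/def2-TZVP//B3LYP-D3(BJ)/def2-SVP, in electronic energy in the gas phase, raises the barrier, counted from the separated molecules, by 5.1 kcal/mol. For the entry after that, going from B3LYP-D3(BJ)/def2-SVP to M06-2X/def2-TZVP//B3LYP-D3(BJ)/def2-SVP, in electronic energy in the gas phase, raises the barrier, counted from the separated molecules, by 6.1 kcal/mol. Then, going from B3LYP-D3(BJ)/def2-SVP to ωB97M-V/def2-TZVP//B3LYP-D3(BJ)/def2-SVP, in electronic energy in the gas phase, raises the barrier, counted from the separated molecules, by 6.1 kcal/mol. Finally, going from B3LYP-D3(BJ)/def2-SVP to ωB97X-D/6-311+G(d,p)//B3LYP-D3(BJ)/def2-SVP, in electronic energy in the gas phase, raises the barrier, counted from the separated molecules, by 6.1 kcal/mol.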